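`C[N+:2]([B-:8](F)(F)[CH2:7][C:3](C#N)=[CH2:6])=[CH2:4]`

Start with the ring of six atoms in which the bonds change, N2, B8, C7, C3, C6 and C4, and read it in the step as drawn: `C[N+:2]([B-:8](F)(F)[CH2:7][C:3](C#N)=[CH2:6])=[CH2:4]>>C[N:2]([B:8](F)F)[CH2:4][CH2:6][C:3](C#N)=[CH2:7]`.

The step drawn here, read from left to right, is a transfer of the allyl group from boron to the imine carbon within the adduct of an allylborane with an imine, over a ring of six, giving an aminoborane.

What do you have on the left? One molecule, `[CH2:6]=[C:3](C#N)[CH2:7][B-:8](F)(F)[N+:2](=[CH2:4])C`, with a formal plus charge on N2 and a formal minus charge on B8. N2 is the imine nitrogen, joined by a double bond to C4, a methylene end, and it also carries a methyl group. B8 carries two fluorine atoms and, through C7, the allyl group. That group ends in the double bond between C3 and C6, and C3 bears the cyano group.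

What do you have on the right? One neutral molecule, `[CH2:7]=[C:3](C#N)[CH2:6][CH2:4][N:2](C)[B:8](F)F`, with no formal charge on N2 or B8. Which bond is new? C6-C4, a carbon-carbon bond between the methylene end of the imine and the terminal carbon of the allyl group. Which bond is gone? C7-B8, the bond that held the allyl group on boron. Inside that group, C6-C3 drops to a single bond and C3-C7 rises to a double bond, which makes C7 the new methylene end. N2-C4 drops to a single bond as well.

The geometries, the harmonic frequencies and the energies all come from one level, B3LYP-D3(BJ)/def2-SVP in the gas phase; in this class one molecule becomes another; for both reaction energies the reactant side's energy is taken off the product side's: a difference between the reactant and the product, each at its lowest located minimum; ideal gases, 1 atm for each species, 298.15 K: so the free energies are defined; the entropy term is the step's change of entropy times minus the temperature, and entropy that is lost gives that term a plus sign.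

This step has an electronic reaction energy of -20.4 kcal/mol; in free energy it stands at -19.0 kcal/mol: a correction of +1.4 kcal/mol.

This correction is made of +1.7 kcal/mol in zero-point energy and thermal enthalpy and -0.3 kcal/mol in the entropy term.

For the 17,607 computed steps of whatever class in which one molecule becomes another, the largest with 26 non-hydrogen atoms, the median correction is +0.1 kcal/mol, four in five from -1.6 kcal/mol to +3.1 kcal/mol; without a class to go by, the rule by the count of molecules gives the estimate: the electronic reaction energy itself, with a margin of 3.0 kcal/mol.

+1.5 kcal/mol is the median correction of 192 counted steps of this one class; four in five of them lie from +0.5 kcal/mol to +2.6 kcal/mol; this step lies inside that range.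

With the class known, add 1.5 kcal/mol to a further step's electronic reaction energy to get the one in free energy, with a margin of 1.1 kcal/mol (how far that range reaches from its median: at least four in five of the counted steps stay within that margin); a margin here is on the correction alone, not on the reaction energy's own accuracy; the class's margin, 1.1 kcal/mol, is more than half of its median correction's 1.5 kcal/mol: the class's rule tells the sign of the correction rather than its size.

Here the rule by the count of molecules leaves -20.4 kcal/mol as it stands, and the calculation gives -19.0 kcal/mol: a gap of 1.4 kcal/mol, inside that rule's margin of 3.0 kcal/mol.

With the class's median instead, -20.4 kcal/mol plus 1.5 kcal/mol makes -18.9 kcal/mol, 0.1 kcal/mol away from the computed -19.0 kcal/mol, inside the class's margin of 1.1 kcal/mol; on this step the class's rule is the closer of the two.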